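Groups around the reacting atoms, straight from the drawing: `Clc1ccc([C:7](=[CH2:2])[N-:5][N+:1]#[C:4]c2ccccc2)cc1>>Clc1ccc([C:7]2=[N:5][N:1]=[C:4](c3ccccc3)[CH2:2]2)cc1`. C4 carries an unsubstituted phenyl ring, and its other neighbour is N1. C7 carries a phenyl ring with chlorine para to C7, and its other neighbours are N5 and the methylene end C2. C2 has two hydrogens and no other group. N1 and N5 have no substituents, only their neighbours in the chain. The reactant is one open-chain molecule, neutral overall, with a formal plus on N1 and a formal minus on N5. Its reacting chain runs over five atoms, C2, C7, N5, N1 and C4, with a double bond at the C2 end and a triple bond at the C4 end. Nothing comes in from outside: the two ends of this one chain meet. C4-C2 forms. C7-C2, a double bond in the reactant, drops to a single bond. N5-C7 rises to a double bond. C4-N1, a triple bond in the reactant, is a double bond in the product, and the formal charges on N1 and N5 are gone. The product is a neutral five-membered ring of three carbons and two nitrogens. C2 is now the ring's methylene, bonded to both C4 and C7.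

For this reaction's class there is a card (a summary in numbers, counted over reactions of one class), made from 34 reactions that we computed ourselves; as drawn, each is a 1,5-electrocyclisation of an N-vinyl nitrile imine; all of them start from an N-vinyl nitrile imine with phenyl on the nitrile carbon and a group on the vinyl carbon that bears nitrogen. At ωB97M-V/def2-TZVP//B3LYP-D3(BJ)/def2-SVP in the gas phase, all energies are electronic; a barrier counts from the minimum at the reactant end of the path. With 13.3 kcal/mol as their median, eight of ten of the card's barriers fall between 11.8 kcal/mol and 14.4 kcal/mol. As an estimate for a member left out, the median of the others has a mean absolute error of 0.8 kcal/mol; for 91% of the members it lies within two kcal/mol. Made without this reaction, the estimate is 13.3 kcal/mol. This reaction's calculated barrier is 12.9 kcal/mol. This barrier lies inside the span in which eight of ten of the card's barriers lie. The estimate came out 0.4 kcal/mol too high, a miss smaller than the card's mean error of 0.8 kcal/mol. At the saddle point, C4-C2 spans 2.39 Å to 2.45 Å over the card's middle eight tenths, is estimated at 2.41 Å and calculated at 2.42 Å.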